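In `C=C/[CH:7]=[CH:2]\[CH:6]=[CH:1]/[CH2:3]OC(C)C`, C3 is a methylene carbon: it carries an isopropoxy group and two hydrogens, one of them H3, and its only carbon neighbour is C1. At the far end of the chain, C7 carries a vinyl group and one hydrogen and is doubly bonded to C2. Between these two ends, C2 is singly bonded to C6, and C6 is doubly bonded to C1. The step as drawn is `C=C/[CH:7]=[CH:2]\[CH:6]=[CH:1]/[CH2:3]OC(C)C>>C=C[CH2:7]/[CH:2]=[CH:6]\[CH:1]=[CH:3]\OC(C)C`. H3 leaves C3 for C7: H3-C7 forms and H3-C3 breaks. Along the chain, C3-C1 rises to a double bond, C6-C2 rises to a double bond, C1-C6 drops to a single bond and C2-C7 drops to a single bond. In the product, the isopropoxy group stands on a doubly bonded carbon, and C7 is a methylene carbon bearing the vinyl group. As drawn, from left to right, this step is a [1,5]-sigmatropic hydrogen shift.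

The saddle point and the minima on both sides were optimised at B3LYP-D3(BJ)/def2-SVP, and each further level is a single point on those geometries. How high is the barrier to this shift, what separates its two ends in energy, and how far do these numbers differ from level to level? Unless something else is named, an energy here is an electronic energy at B3LYP-D3(BJ)/def2-SVP in the gas phase and a barrier is counted from the reactant at its lowest located minimum. The shift of H3 from C3 to C7 meets a barrier that comes to 34.6 kcal/mol above the reactant at its lowest located minimum, in electronic energy at B3LYP-D3(BJ)/def2-SVP in the gas phase. The two ends of the step are separated by a reaction energy of -1.3 kcal/mol between the reactant and the product, each at its lowest located minimum, in electronic energy at B3LYP-D3(BJ)/def2-SVP in the gas phase.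

The next single point changes the basis set alone. For the saddle point, the calculation gives a barrier that comes to 36.2 kcal/mol above the reactant at its lowest located minimum, in electronic energy at B3LYP-D3(BJ)/6-31G(d)//B3LYP-D3(BJ)/def2-SVP in the gas phase. For the two ends, the same single points yield a reaction energy of -0.6 kcal/mol between the reactant and the product, each at its lowest located minimum, in electronic energy at B3LYP-D3(BJ)/6-31G(d)//B3LYP-D3(BJ)/def2-SVP in the gas phase. With B3LYP-D3(BJ)/def2-SVP as the reference, B3LYP-D3(BJ)/6-31G(d)//B3LYP-D3(BJ)/def2-SVP gives a barrier, counted from the reactant at its lowest located minimum, that is 1.6 kcal/mol higher, in electronic energy in the gas phase.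

The last single point changes both the functional and the basis set. The saddle point now stands at a barrier that comes to 37.0 kcal/mol above the reactant at its lowest located minimum, in electronic energy at ωB97X-D/6-311+G(d,p)//B3LYP-D3(BJ)/def2-SVP in the gas phase. Between the two ends lies a reaction energy of -2.3 kcal/mol between the reactant and the product, each at its lowest located minimum, in electronic energy at ωB97X-D/6-311+G(d,p)//B3LYP-D3(BJ)/def2-SVP in the gas phase. With B3LYP-D3(BJ)/def2-SVP as the reference, ωB97X-D/6-311+G(d,p)//B3LYP-D3(BJ)/def2-SVP gives a barrier, counted from the reactant at its lowest located minimum, that is 2.4 kcal/mol higher, in electronic energy in the gas phase.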